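Bonds to make and break, read off this drawing: `C[C@@]1(NC(=O)OCC)CC[C@@]2(CC[C@@]3(C4[C@@](CC[C@]3([C@@H]2C1)C)(c1c(c(c(c([c:8]1)OC[CH:6]=[CH2:9])O)C)C(C=4)=O)C)C)C>>O1C[C@@H:6]([CH2:9])[c:8]2c1c(O)c(C)c1c2[C@@]2(C)C([C@@]3([C@]([C@@H]4C[C@](C)(NC(OCC)=O)CC[C@]4(C)CC3)(CC2)C)C)=CC1=O`. One bond forms, C6-C8. None breaks. C9-C6 becomes a single bond. In kind, the step is a five-membered ring closure by an aryl radical on an allyl group. Now the neighbours. In the reactant, C8 is a ring carbon with an open valence and no hydrogen. One ring neighbour of C8 bears the allyloxy group. The other bears a quaternary carbon. The hydroxyl group stands on the next ring carbon beyond the allyloxy group. C6 is the inner carbon of the allyl group, and C9 is its terminal methylene. In the product, C6 belongs to the new ring, and the drawing puts the open valence on C9. I have four questions. How close are C6 and C8 at the transition state? How far has C9-C6 stretched there? What is the barrier? Where does the step finish? I take the forming bond now. The transition state has a C6-C8 length of 2.28 Å at the saddle, against C6-C8 measuring 1.54 Å at the product end. Next is the bond drawn double in the reactant. I set three pictures side by side: C9-C6 measuring 1.32 Å at the start of the path, C9-C6 measuring 1.35 Å at the saddle point and C9-C6 measuring 1.49 Å at the path's product end. Now the energies, and first the convention: barriers start from the reactant-side minimum, as gas-phase free energy (298 K, 1 atm, Grimme's treatment of low modes). Behind coordinates and energies stands OrbMol v2, a neural network potential. How high is the climb? The computation finds a barrier of 5.0 kcal/mol. And where does the step finish? It comes out with a -25.2 kcal/mol reaction energy, from one end of the path to the other. A single initial conformer stands behind the barrier. The potential mimics ωB97M-V/def2-TZVPD.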